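The reactant `O=c1[nH]cc(O)n1O` is a five-membered ring. Its labelled form, `O=[c:8]1[nH][cH:7][c:2](O)[n:3]1O`, shows what sits on the reacting atoms. C8 is a carbonyl carbon flanked by two ring nitrogens, one of them N3, which carries a hydroxyl group, the other bearing a hydrogen. C2, the neighbour of N3, carries a hydroxyl group of its own, and C7 is the ring carbon with a hydrogen between C2 and the unsubstituted nitrogen. In the product `O=[C:8]1N[CH:7]1/[C:2](O)=[N:3]/O` the carbonyl carbon, that same nitrogen and C7 make up a three-membered ring, and C2 with N3 hangs from C7 as a side chain. For this to happen C8-C7 forms and N3-C8 breaks. As drawn, N3-C2 rises to a double bond in the product, and C2-C7 drops to a single bond. The four atoms C8, N3, C2 and C7 are the ones that make up the ring of reacting atoms at the transition state.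

What would one anticipate from these drawings alone? The forecaster reasoned that the link from the hydroxylated nitrogen to the carbonyl carbon should be a weak one. It reasoned that this link would therefore stretch at the outset, and that the carbonyl carbon would swing over to the ring carbon only once the cleavage was largely done. The forecaster pictured the path accordingly as running in two stages, cleavage and then closure, through a single saddle. The forecaster judged the small-ring product to be a costly arrangement, so that the step should be endothermic and the barrier should be large. The forecaster concluded that the transition state would be late, because closure was thought to be the expensive part.

Two conventions are needed for what comes next. For the energies, the level is B3LYP-D3(BJ)/def2-SVP in the gas phase and the energies are given in electronic energy, unless something else is named; a barrier is counted from the minimum at the reactant end of the path. For the bonds, bond orders are Wiberg bond orders in the IAO basis.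

A point near the reactant end of the path lets the two bonds at C8 be inspected side by side: 25% into the stretch of the path in which the bonds change, the electronic energy at B3LYP-D3(BJ)/def2-SVP in the gas phase stands at 36.4 kcal/mol above the minimum at the reactant end of the path; C8-C7 is 2.33 Å long (bond order 0.05), N3-C8 is 1.88 Å long (0.63). The place to look next is the top of the profile, with attention again on the contact between C8 and C7 and on what remains between C8 and N3. There, 67% into that stretch the energy stands at 63.8 kcal/mol; C8-C7 is 2.12 Å long (bond order 0.26), N3-C8 is 2.35 Å long (0.17). This point is the saddle, and the comparison of the two bonds at it is plain: at the transition state, C8-C7 is less advanced than N3-C8.

Where along the stretch does each bond pass its midpoint? In the calculation, N3-C8 reaches half of its change at 34% of the stretch of the path in which the bonds change, whereas C8-C7 reaches half of its change at 79% of that stretch. On the sequence, then, the blind forecast that N3-C8 would change before C8-C7 along the path holds: along the path N3-C8 changes before C8-C7. The number of stages is a separate matter: the forecast that the path would run in two stages does not hold: along the path the bonds change in one stage. The forecast that the transition state would be late does not hold: judged by how far the bond changes have come, the transition state is central.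

The height of the profile remains. The path itself has a barrier in electronic energy above the minimum at the reactant end of the path at B3LYP-D3(BJ)/def2-SVP in the gas phase that comes to 63.8 kcal/mol. A single-point refinement on the same geometries yields a barrier in electronic energy above the minimum at the reactant end of the path at ωB97M-V/def2-TZVP//B3LYP-D3(BJ)/def2-SVP in the gas phase that comes to 64.8 kcal/mol. As to the height, the blind forecast of 58.0 kcal/mol for the barrier in electronic energy above the minimum at the reactant end of the path at B3LYP-D3(BJ)/def2-SVP in the gas phase lies 5.8 kcal/mol under the calculated value.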